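In `Cl[C:1]#[N+:7][O-:6]` a chlorine atom sits on C1, and C1 is triply bonded to N7, which carries O6; the formal positive charge stands on N7 and the formal negative charge on O6. In `c1coc([C:4]2=[CH:2]CCCC2)n1` C2 and C4 are the two ends of the double bond. C4 carries the oxazole ring, attached through the ring carbon that lies between its oxygen and its nitrogen, while C2 carries one hydrogen. The remaining four ring members are methylene groups. The drawn product is `Cl[C:1]1=[N:7][O:6][C@:4]2(c3ncco3)CCCC[C@H:2]12`. There, C1 keeps its chlorine and C4 holds both O6 and the oxazole ring. The new bonds are C1-C2 and O6-C4, and C2-C4 drops to a single bond. C1-N7 is drawn as a double bond in the product, and O6-N7 remains drawn as a single bond. At the transition state, C1, C2, C4, O6 and N7 form a ring of five atoms. As drawn, from left to right, this step is a 1,3-dipolar cycloaddition of a nitrile oxide to an alkene.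

How high does this saddle point stand, and from which zero is that height counted? How far does the height move when one fixed set of structures is evaluated at other levels? A single value needs its convention stated, and what follows is electronic energy at ωB97M-V/def2-TZVP on geometries from B3LYP-D3(BJ)/def2-SVP in the gas phase, with each barrier counted from the separated molecules, wherever nothing else is named. The saddle point stands at a 9.5 kcal/mol barrier at ωB97M-V/def2-TZVP//B3LYP-D3(BJ)/def2-SVP in the gas phase, in electronic energy, above the separated molecules.

Five levels can now stand side by side. The barrier in electronic energy above the separated molecules in the gas phase, always with the saddle point and the minima on both sides as optimised at B3LYP-D3(BJ)/def2-SVP, comes to 3.7 kcal/mol at B3LYP-D3(BJ)/def2-SVP, 8.5 kcal/mol at M06-2X/6-31G(d), 7.5 kcal/mol at PBE0-D3(BJ)/def2-TZVP, 11.9 kcal/mol at ωB97X-D/def2-TZVP and 9.5 kcal/mol at ωB97M-V/def2-TZVP. Three of them can be set against the level that optimised the structures. In electronic energy in the gas phase, the change from B3LYP-D3(BJ)/def2-SVP to M06-2X/6-31G(d)//B3LYP-D3(BJ)/def2-SVP raises the barrier, counted from the separated molecules, by 4.8 kcal/mol. Taking the next in turn, in electronic energy in the gas phase, the change from B3LYP-D3(BJ)/def2-SVP to PBE0-D3(BJ)/def2-TZVP//B3LYP-D3(BJ)/def2-SVP raises the barrier, counted from the separated molecules, by 3.8 kcal/mol. For the third comparison, in electronic energy in the gas phase, the change from B3LYP-D3(BJ)/def2-SVP to ωB97X-D/def2-TZVP//B3LYP-D3(BJ)/def2-SVP raises the barrier, counted from the separated molecules, by 8.2 kcal/mol.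

Where does the path lead beyond the saddle point? The step has a -40.7 kcal/mol reaction energy at B3LYP-D3(BJ)/def2-SVP in the gas phase, in electronic energy, between the minima at the two ends of the path. The calculation also gives a -52.1 kcal/mol reaction energy at ωB97M-V/def2-TZVP//B3LYP-D3(BJ)/def2-SVP in the gas phase, in electronic energy, between the minima at the two ends of the path.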